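Exam question: in the step `ClC(Cl)(Cl)[C:3](=[NH:7])[O:8][CH2:2]/[CH:1]=[CH:4]/c1ccccn1>>ClC(Cl)(Cl)[C:3]([NH:7][C@H:4](c1ccccn1)[CH:1]=[CH2:2])=[O:8]`, which bonds are made and broken, and what stands on each side?

N7-C4 has to be made and O8-C2 has to be broken. As drawn, from left to right, this step is a [3,3]-sigmatropic rearrangement of an allylic imidate to an amide (the Overman type).

On the left stands the imidate `[NH:7]=[C:3]([O:8][CH2:2]/[CH:1]=[CH:4]/c1ccccn1)C(Cl)(Cl)Cl`. Its C3 carries a trichloromethyl group, a double bond to N7 and a single bond to O8, and N7 bears one hydrogen. O8 is bonded to C2, a methylene carbon, and C2 is bonded to C1. C1 and C4 are joined by a double bond, drawn trans, and each of them carries one hydrogen. C4 also carries a pyridine ring, attached through the ring carbon next to the ring nitrogen. The atoms N7, C3, O8, C2, C1 and C4 form an open chain of six atoms in this molecule, with N7 and C4 at its two ends and O8-C2 at its middle.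

On the right stands the amide `[CH2:2]=[CH:1][C@H:4]([NH:7][C:3](=[O:8])C(Cl)(Cl)Cl)c1ccccn1`. C3 is a carbonyl carbon here: C3-O8 rises to a double bond, and N7-C3 drops to a single bond. N7 is bonded to C3 and C4 and bears one hydrogen. O8 is bonded to C3 alone. C2-C1 rises to a double bond, with C2 as a methylene end. C1-C4 drops to a single bond. C4 bears the pyridine ring, one hydrogen, N7 and C1; with these four different partners it is a stereocentre, drawn with one configuration.

Each reaction energy is taken between the reactant and the product, each at its lowest located minimum; all energies are electronic energies in the gas phase; one set of geometries, optimised at B3LYP-D3(BJ)/def2-SVP, serves both levels. From B3LYP-D3(BJ)/def2-SVP to B3LYP-D3(BJ)/def2-TZVP this step's reaction energy goes from -17.5 kcal/mol to -16.0 kcal/mol: the reaction energy shifts by +1.5 kcal/mol. Over 279 counted steps of this class, the median shift is +1.6 kcal/mol, with eight of ten between +0.6 kcal/mol and +2.5 kcal/mol; this step, one of those counted, lies inside that span. For a further step in this class, the reaction energy at B3LYP-D3(BJ)/def2-TZVP is estimated as the one at B3LYP-D3(BJ)/def2-SVP plus 1.6 kcal/mol, allowing 1.0 kcal/mol (how far that span reaches from its median); what the margin covers is the shift's spread among the counted steps, not the error of either level. Applied to this step, the rule turns -17.5 kcal/mol into -15.9 kcal/mol (plus 1.6 kcal/mol); at B3LYP-D3(BJ)/def2-TZVP the calculation gives -16.0 kcal/mol, a gap of 0.1 kcal/mol, inside the margin.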